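What the forecaster could see: the drawn structures, the bonds that change, and the questions asked. What it could not see: any number of the calculation. The reaction is `[H]/N=[C:1](/C)[O:6]C.C[CH2:4][CH3:9]>>C[CH:4]=[CH2:9].[H]/N=[CH:1]/C.C[OH:6]`. The reactants are `[H]/N=[C:1](/C)[O:6]C` and `C[CH2:4][CH3:9]`; the products are `[CH2:9]=[CH:4]C`, `[H]/N=[CH:1]/C` and `C[OH:6]`. Reading the drawings myself: H9-C1 forms and H4-O6 forms. C9-H9 breaks, C4-H4 breaks and C1-O6 breaks. C4-C9 rises to a double bond. The reacting atoms C1, O6, H4, C4, C9 and H9 make up a ring of six atoms at the transition state.

Now the forecast, kept short. The forecaster expected a very high barrier. It reasoned that the carbon-hydrogen bonds of a plain alkane should be poor sources of hydride and of proton. The forecaster judged C1 to be only a weak electrophile, because it mistakenly thought that both nitrogen and oxygen feed electron density into that carbon, when only the oxygen is a π donor and the doubly bonded nitrogen withdraws. It also expected that substitution at an unsaturated carbon through such a ring would demand heavy distortion. On the geometry, the forecaster pictured C1-O6 as considerably stretched, so that C1 would take on cationic character. That carbon was expected to pull H9 away from C9 as a hydride, and H9 should then sit roughly in the middle between the two carbons. The forecaster reasoned that the charge building up on the propane fragment would sit best on C4 (probably a mistake, as losing the hydride would put it mainly on C9), which it thought would make H4 acidic enough to go to the leaving methoxy oxygen. It expected this proton transfer to have clearly begun at the saddle point, with C4-H4 somewhat stretched. Since the forecaster thought the step costs energy and reorganises many bonds, it guessed a late transition state.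

The saddle point and the energies are the RGD1 data set's: electronic energies at B3LYP-D3/TZVP in the gas phase, each side as the set optimised it, each molecule on its own. The set assigned the saddle point to this reaction with a trained classifier and reports no path followed from it at a DFT level. Bond orders (Wiberg, IAO basis) and IAO charges are ours, at B3LYP-D3(BJ)/def2-SVP on the set's geometries.

Hydride side of the ring: the optimised saddle point has an H9-C1 distance of 1.28 Å at the transition state. On that distance, the forecast of 1.35 Å for H9-C1 was 0.07 Å too long, which counts as a hit. The partner bond of the same hydrogen shows a C9-H9 distance of 1.37 Å.

Proton side: the computed structure has a C4-H4 distance of 1.27 Å. The forecast of 1.30 Å for C4-H4 was 0.03 Å too long, which counts as a hit. Across from it stand an H4-O6 distance of 1.37 Å and a C1-O6 distance of 2.06 Å. For the two carbon-hydrogen bonds of propane side by side: C4-H4 at the transition state, 1.27 Å, is shorter than C9-H9, 1.37 Å.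

Bond orders next, worth keeping for later. The bonds around H9 carry an H9-C1 bond order of 0.52 at the transition state and a C9-H9 bond order of 0.42. Around H4 the values are a C4-H4 bond order of 0.54 and an H4-O6 bond order of 0.34. The leaving-group bond has a C1-O6 bond order of 0.32, and the carbon-carbon bond of propane has a C4-C9 bond order of 1.25.

Energies. The products give a reaction energy of 32.6 kcal/mol. For the way back there is a reverse barrier of 58.9 kcal/mol above the separate products. In the forward direction the calculation gives a barrier above the separate reactants that comes to 91.5 kcal/mol. Held against this number, the blind forecast of 88.0 kcal/mol for the barrier was 3.5 kcal/mol too low.

Finally, how far each bond has come in the one picture at the saddle point. For the leaving group, C1-O6 has made 69% of its change in bond order at the transition state, and at the transition state, C1-O6 is further along than C4-H4. For the proton, C4-H4 has made 43% of its change in bond order at the transition state, and H4-O6 has made 39% of its change in bond order. For the hydride, H9-C1 has made 56% of its change in bond order, and C9-H9 has made 56% of its change in bond order. Over all five, the several forming and breaking bonds have made 53% of their change in bond order on average. As to the position of the saddle point, the blind forecast that the transition state would be late does not hold: the transition state is central.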